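The question: which bonds are made and broken between the labelled atoms of `[CH:3]#[N+:6][NH-:9].C[Si](C)(C)O[CH:7]=[CH2:8]>>C[Si](C)(C)O[C@H:7]1[CH:3]=[N:6][NH:9][CH2:8]1`, and what does the calculation give for its barrier?

As drawn, from left to right, this step is a 1,3-dipolar cycloaddition of a nitrile imine to an alkene.

Two bonds form, C3-C7 and N9-C8, and none breaks as drawn. C3-N6 drops to a double bond, and C7-C8 drops to a single bond. In the first molecule, `[CH:3]#[N+:6][NH-:9]`, a chain of three heavy atoms runs C3, N6, N9: C3 is a terminal carbon with one hydrogen, N6 carries a formal positive charge and no hydrogen, and N9 carries a formal negative charge and one hydrogen. In the second molecule, `[CH2:8]=[CH:7]O[Si](C)(C)C`, C7 and C8 make up a vinyl group: C8 is a methylene end, and C7 bears one hydrogen and an oxygen, which is bonded in turn to a silicon with three methyl groups. The product `C[Si](C)(C)O[C@H:7]1[CH:3]=[N:6][NH:9][CH2:8]1` is a neutral five-membered ring of C3, N6, N9, C8 and C7, with no formal charge on N6 or N9. C7, now bonded to C3, C8, the oxygen and its hydrogen, is drawn as a stereocentre.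

Every barrier here is an electronic energy at B3LYP-D3(BJ)/def2-SVP; the geometries are those optimised in the gas phase, and a solvent model enters by single-point energies on them; every barrier is taken from the separated molecules. For this step the calculation gives a barrier of 6.9 kcal/mol in the gas phase and of 10.0 kcal/mol in a conductor-like polarizable continuum model of acetonitrile; the shift with the change of medium is +3.1 kcal/mol. With 217 steps of this class counted, the shifts centre on a median of +2.2 kcal/mol, with eight of ten inside +1.4 kcal/mol to +3.0 kcal/mol; this step, itself counted, lies above that span. If a further step of this class is in question, the estimate of the barrier in the conductor-like model of acetonitrile is the value in the gas phase plus 2.2 kcal/mol, the margin being 0.8 kcal/mol, the farthest that the span runs from its median; that margin is on the change of medium alone. Taking this step as the case, 6.9 kcal/mol plus 2.2 kcal/mol is 9.1 kcal/mol; computed in the conductor-like model of acetonitrile, the barrier is 10.0 kcal/mol, a distance of 0.9 kcal/mol, outside the margin; with nothing added the gap would be 3.1 kcal/mol.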